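`CC(=O)N[c:3]1o[cH:9][cH:7][cH:6]1.CC/[CH:8]=[N:2]/C`

Let us start from the ring of six reacting atoms, C3, C6, C7, C9, N2 and C8, taken in that order, as they stand in the step on our board: `CC(=O)N[c:3]1o[cH:9][cH:7][cH:6]1.CC/[CH:8]=[N:2]/C>>CC[C@@H:8]1[C@:3]2(NC(C)=O)O[C@@H:9]([CH:7]=[CH:6]2)[N:2]1C`. On the left, C3 carries the acetylamino group, and both C3 and C9 are bonded to the ring oxygen. In the second molecule, C8 carries the ethyl group, N2 carries the methyl group, and a double bond joins the two atoms. Now we read the change off the drawing. C3-C8 forms and C9-N2 forms, so the oxygen ends up as a bridge between C3 and C9. C3-C6 drops to a single bond, C7-C9 drops to a single bond, and C8-N2 drops to a single bond, while C6-C7 rises to a double bond.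

The step drawn here, read from left to right, is a hetero-Diels-Alder reaction of a diene with a heterodienophile.

The saddle point we are looking at is the exo one, with the ethyl group as the reference group. How high is it? Is "the barrier" one number at all? What happens to it when we change the kind of energy, and what happens when we keep the geometries and change the level? Where does the step lead?

We need a convention to begin: unless something else is named, barriers are counted from the separated molecules and given in electronic energy, in the gas phase, at ωB97M-V/def2-TZVP//B3LYP-D3(BJ)/def2-SVP. For this saddle point the calculation gives a 28.3 kcal/mol barrier at ωB97M-V/def2-TZVP//B3LYP-D3(BJ)/def2-SVP in the gas phase, in electronic energy, above the separated molecules.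

Now we walk through the kinds of energy on the same saddle point. Zero-point energy is the vibrational energy that every molecule keeps even at absolute zero. With that term included, we come to a 29.8 kcal/mol barrier at ωB97M-V/def2-TZVP//B3LYP-D3(BJ)/def2-SVP in the gas phase, in electronic energy with zero-point energy, above the separated molecules. Enthalpy is the next kind, and there we have a 29.0 kcal/mol barrier at ωB97M-V/def2-TZVP//B3LYP-D3(BJ)/def2-SVP in the gas phase, in enthalpy, above the separated molecules. Free energy comes next, and we write down a 43.2 kcal/mol barrier at ωB97M-V/def2-TZVP//B3LYP-D3(BJ)/def2-SVP in the gas phase, in free energy (harmonic, 1 atm), above the separated molecules. Treating the low modes after Grimme, we arrive at a 44.0 kcal/mol barrier at ωB97M-V/def2-TZVP//B3LYP-D3(BJ)/def2-SVP in the gas phase, in free energy (low modes after Grimme, 1 atm), above the separated molecules. The standard state is the last setting on our list. Passing to the molar one, we note a 41.3 kcal/mol barrier at ωB97M-V/def2-TZVP//B3LYP-D3(BJ)/def2-SVP in the gas phase, in free energy (harmonic, 1 M), above the separated molecules. With the low modes after Grimme, the same standard state gives a 42.1 kcal/mol barrier at ωB97M-V/def2-TZVP//B3LYP-D3(BJ)/def2-SVP in the gas phase, in free energy (low modes after Grimme, 1 M), above the separated molecules.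

Next we hold the geometries still and vary the level. With the saddle point and the minima on both sides kept as optimised at B3LYP-D3(BJ)/def2-SVP, the barrier in electronic energy above the separated molecules in the gas phase comes to 25.7 kcal/mol at B3LYP-D3(BJ)/def2-SVP, 25.2 kcal/mol at B3LYP-D3(BJ)/6-31G(d), 29.1 kcal/mol at M06-2X/def2-TZVP, 27.1 kcal/mol at ωB97X-D/def2-SVP and 28.3 kcal/mol at ωB97M-V/def2-TZVP. Let us take the other levels one at a time against the level of the geometries. Set against B3LYP-D3(BJ)/def2-SVP, B3LYP-D3(BJ)/6-31G(d)//B3LYP-D3(BJ)/def2-SVP moves the barrier, counted from the separated molecules, by 0.5 kcal/mol: the two values count as about the same; both barriers are in electronic energy in the gas phase. Next on the board, set against B3LYP-D3(BJ)/def2-SVP, ωB97X-D/def2-SVP//B3LYP-D3(BJ)/def2-SVP raises the barrier, counted from the separated molecules, by 1.4 kcal/mol; both barriers are in electronic energy in the gas phase. The remaining entry is this one: set against B3LYP-D3(BJ)/def2-SVP, M06-2X/def2-TZVP//B3LYP-D3(BJ)/def2-SVP raises the barrier, counted from the separated molecules, by 3.4 kcal/mol; both barriers are in electronic energy in the gas phase.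

The step ends with a reaction energy of -0.4 kcal/mol at ωB97M-V/def2-TZVP//B3LYP-D3(BJ)/def2-SVP in the gas phase, in electronic energy, between the minima at the two ends of the path. Beside it we write a reaction energy of 6.6 kcal/mol at B3LYP-D3(BJ)/def2-SVP in the gas phase, in electronic energy, between the minima at the two ends of the path.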